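`C=CC[N+:4](=[CH2:8])[O-:2].CC(=O)N[CH:3]=[CH2:1]>>C=CC[N:4]1[CH2:8][CH2:1][C@H:3](NC(C)=O)[O:2]1`

`C=CC[N+:4](=[CH2:8])[O-:2].C1CC1[CH:3]=[CH2:1]>>C=CC[N:4]1[CH2:8][CH2:1][C@@H:3](C2CC2)[O:2]1`

Read from left to right, both reactions drawn here are of one class: each is a 1,3-dipolar cycloaddition of a nitrone to an alkene.

One group is swapped between the two alkenes: the acetamido member has an acetamido group on C3, joined through its nitrogen, and the cyclopropyl member has a cyclopropyl ring on C3, joined through one of its ring carbons. Both members share one nitrone. Its N4 carries an allyl group, the methylene carbon C8 by a double bond, and O2 by a single bond; N4 bears the positive charge and O2 the negative one. In each alkene, C3 holds the changed group and one hydrogen, and C1 is the bare methylene end. Two bonds form in both members: C8-C1 and O2-C3. No bond is drawn as breaking outright: C8-N4 drops to a single bond, and C1-C3 drops to a single bond. The changed group sits directly on a reacting atom, C3, the carbon that takes the new bond to O2. Each product is a saturated five-membered ring of N4, C8, C1, C3 and O2, with no formal charges. The allyl group stays on N4 with its own alkene untouched, and the changed group stays on C3, now a stereocentre.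

Each structure is optimised at B3LYP-D3(BJ)/def2-SVP, and the harmonic frequencies are computed on it at the same level; either member's barrier starts from the separated molecules; the level B3LYP-D3(BJ)/def2-SVP and the gas phase apply to every barrier here; gaps of 1.0 kcal/mol or less are left uncalled; a free energy here means 298.15 K and an ideal gas at 1 atm for every molecule; from two separated molecules a barrier in free energy also counts the free motion that is lost when the two move as one at the saddle point, which the electronic energy leaves out. Each member's transition state is the endo one; the exo paths are not compared here. The barriers in electronic energy are 4.8 kcal/mol for the acetamido member and 7.4 kcal/mol for the cyclopropyl member: the two lie 2.6 kcal/mol apart, and the acetamido member has the lower barrier. In free energy the barrier is 20.7 kcal/mol for the acetamido member and 21.4 kcal/mol for the cyclopropyl member; at 0.7 kcal/mol apart the two are too close to call. With the change of the kind of energy the acetamido member's barrier moves by +15.9 kcal/mol and the cyclopropyl member's by +14.0 kcal/mol; the cyclopropyl member's barrier less the acetamido member's makes a gap of +2.6 kcal/mol before the change and of +0.7 kcal/mol after, a move of 1.9 kcal/mol. Taking the counted pairs of the class together, 161 pairs of 208 reactions, 14.5 kcal/mol is the median size of a barrier's move and 0.5 kcal/mol that of a gap's; eight of ten gaps move by 0.8 kcal/mol or less; 97 of the pairs have a gap that is called in electronic energy: in free energy the order is kept in 80 of these, turned round in none and too close to call in 17; this pair is one of those counted. With a further pair of the class in view, the gap in free energy is estimated as the gap in electronic energy, plus or minus 0.8 kcal/mol in eight cases of ten; a single barrier is another matter: its median move, 14.5 kcal/mol, is at least twice the gap's, 0.5 kcal/mol; how true the harmonic treatment is lies outside these numbers. This pair's own move of the gap, 1.9 kcal/mol, lies beyond the 0.8 kcal/mol that covers eight cases of ten; the acetamido member has the lower barrier in electronic energy; in free energy the two are too close to call.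

How often such an estimate holds was counted on some computed cases of the class; for further cases it may hold less often.

With the geometries unchanged, a better level, ωB97M-V/def2-TZVP, gives electronic barriers of 11.9 kcal/mol for the acetamido member and 12.8 kcal/mol for the cyclopropyl member. By those values the two barriers are too close to rank.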